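Which groups sit on the reacting atoms? In `Br[C:7]#[N+:2][O-:4]` a bromine stands on C7, C7 carries a triple bond to N2, and N2 carries O4; as drawn, N2 bears a formal plus charge and O4 a formal minus charge. In `C[N:1](C)/[CH:9]=[CH:8]/C=O` the dimethylamino group stands on C9 through its nitrogen N1, C9 is double-bonded to C8, and C8 carries the aldehyde group. Each alkene carbon also carries one hydrogen, and the alkene is drawn E.

Which atoms join? The product as drawn is `C[N:1](C)[C@@H:9]1[C:7](Br)=[N:2][O:4][C@H:8]1C=O`. In it C7 is bonded to C9 and O4 is bonded to C8, so the carbon end of the chain meets the carbon with the dimethylamino group, and the oxygen end meets the carbon with the aldehyde group. The product has one five-membered ring, and its members in sequence are C9, C7, N2, O4 and C8.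

What happens to the bonds? Two bonds form: C7-C9 and O4-C8. C7-N2 drops to a double bond, and C9-C8 drops to a single bond. The formal charges on N2 and O4 are gone from the product.

Where do the groups end up? The bromine stays on C7, now a ring carbon double-bonded to N2. The dimethylamino group stays on C9 and the aldehyde group on C8, so these two groups stand on neighbouring ring carbons. C9 and C8 are both stereocentres as drawn.

What shape does the saddle point take? Five of the six labelled atoms form a ring there, with N1 outside it on C9, and the aldehyde's carbonyl group is s-cis to the reacting C9-C8 double bond.

How high is the barrier of this step?

Each number in a solvent rests on single points at the gas-phase geometries, in electronic energy at B3LYP-D3(BJ)/def2-SVP, and is set against the gas phase; the barrier is counted from the complex of the two partners; up to 0.5 kcal/mol counts as about the same. For this step the calculation gives a barrier of 19.7 kcal/mol in the gas phase.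

With the conductor-like model, acetonitrile raises the barrier by 0.6 kcal/mol; toluene raises it by 0.4 kcal/mol: the second counts as about the same as in the gas phase. With SMD, acetonitrile lowers the barrier by 0.6 kcal/mol; toluene lowers it by 0.1 kcal/mol: the second counts as about the same as in the gas phase. The two continuum models part most for acetonitrile: SMD gives a barrier 1.2 kcal/mol lower than the conductor-like model.

The charges are IAO charges. The labelled atoms are N1 of the dimethylamino group, C9 and C8 of the alkene, and C7, N2 and O4 of the chain; at them C7-C9 and O4-C8 form, C7-N2 drops to a double bond, C9-C8 drops to a single bond, and O4-N2 and N1-C9 are drawn single on both sides of the reaction. Signs aside, the labelled atoms bear 0.37 e less charge at the transition state than at the reactant end of the path. Take 100 steps computed alike whose labelled atoms bear over 0.10 e less charge, signs aside, at the transition state: acetonitrile in the conductor-like model lowers the barrier in 31 of them, leaves it about the same in 36 and raises it in 33; this step is among the 33 with the higher barrier; in SMD acetonitrile lowers this step's barrier.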